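Student: What sits at the reacting atoms of this step, and which bonds are new on the product side?

Tutor: Read the groups off the drawing, from left to right: `N#CC[N:6]=[N+:1]=[N-:9].COC(=O)C[C:3]#[CH:2]>>COC(=O)C[c:3]1[n:9][n:1][n:6](CC#N)[cH:2]1`. As drawn, from left to right, this step is a 1,3-dipolar cycloaddition of an azide to an alkyne. The azide is `N#CC[N:6]=[N+:1]=[N-:9]`, a chain of three nitrogens, N6, N1 and N9, drawn with a formal positive charge on N1 and a formal negative charge on N9. N6 carries a methylene group, and that methylene carries a cyano group. N9 is the open end of the chain and carries no group. The alkyne is `[CH:2]#[C:3]CC(=O)OC`. Its terminal carbon C2 bears a hydrogen. C3 bears a methylene group, and that methylene carries a methyl ester group. The right side is one molecule, `COC(=O)C[c:3]1[cH:2][n:6](CC#N)[n:1][n:9]1`, with a five-membered ring of three nitrogens and two carbons. Two bonds are new there. N6-C2 forms, joining the nitrogen with the cyano-bearing arm to the carbon with the hydrogen. N9-C3 forms, joining the open end of the chain to the carbon with the ester-bearing arm. No bond breaks in the drawing. C2-C3, drawn triple on the left, and N1-N9 both stand in the ring on the right. The product as drawn has no formal charges.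

Both reaction energies are taken between the separate, relaxed molecules of the two sides, the reactant side's energy being taken off the product side's; in this class two molecules become one; the geometries, the harmonic frequencies and the energies all come from one level, B3LYP-D3(BJ)/def2-SVP in the gas phase. This step's reaction energy is -77.5 kcal/mol in electronic energy and -72.5 kcal/mol with zero-point energy: a correction of +5.0 kcal/mol. Zero-point energy is what vibrations hold even at absolute zero; one molecule made from two has more vibrations than the two had together. For the 22,029 computed steps of whatever class in which two molecules become one, the largest with 28 non-hydrogen atoms, the corrections have their median at +4.5 kcal/mol; +3.4 kcal/mol to +5.6 kcal/mol holds four in five; where no class is known, add 4.5 kcal/mol to the electronic reaction energy and keep a margin of 1.1 kcal/mol. That count is mostly of cycloadditions, though, and a whole class of any kind can lie outside its margin. Counting this class alone, 427 steps give a median correction of +4.9 kcal/mol, four in five between +4.3 kcal/mol and +5.3 kcal/mol; this step's own correction lies inside that range. The class's rule gives a further step's reaction energy with zero-point energy as its electronic reaction energy plus 4.9 kcal/mol, give or take 0.6 kcal/mol (how far that range reaches from its median); a margin here is on the correction alone, not on the reaction energy's own accuracy. Worked on this step, the rule by the count of molecules gives -73.0 kcal/mol; computed: -72.5 kcal/mol; 0.5 kcal/mol apart, inside the count's margin of 1.1 kcal/mol. The class's rule on this step: -77.5 kcal/mol plus 4.9 kcal/mol gives -72.6 kcal/mol, 0.1 kcal/mol from the computed -72.5 kcal/mol, inside the class's margin of 0.6 kcal/mol; here the class's rule comes nearer.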